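`[CH2:2]=[N+:7]=[N-:8].FC(F)(F)Oc1ccc([C:5]#[N:4])cc1`

Two bonds to make, C2-C5 and N8-N4, in this step: `[CH2:2]=[N+:7]=[N-:8].FC(F)(F)Oc1ccc([C:5]#[N:4])cc1>>FC(F)(F)Oc1ccc([C:5]2=[N:4][N:8]=[N:7][CH2:2]2)cc1`. As drawn, from left to right, this step is a 1,3-dipolar cycloaddition of a diazo compound to a nitrile.

I read the left side now. C2 is the methylene carbon of the diazo compound. It carries two hydrogens and is bonded to N7. N7 is the central nitrogen and bears the formal plus charge. N8 is the terminal nitrogen and bears the formal minus charge. So C2, N7 and N8 make a chain of three atoms. The other molecule is a benzene ring with two groups para to each other: the cyano group and the trifluoromethoxy group. C5 is the cyano carbon. N4 is the cyano nitrogen.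

Now the right side. C2 is joined to C5, and N8 is joined to N4. The product as drawn holds a ring of five atoms. I walk round it: C5 to N4, N4 to N8, N8 to N7, N7 to C2, and C2 back to C5. C2-N7 drops to a single bond. C5-N4 is drawn triple on the left and double on the right. N7-N8 is drawn double on both sides. Both formal charges are gone on the right. The benzene ring and the trifluoromethoxy group are drawn unchanged.

That settles the drawing. I need terms for the numbers. The level is B3LYP-D3(BJ)/def2-SVP in the gas phase and the energies are given in electronic energy, unless something else is named; a barrier is counted from the complex of the two partners. Charges are IAO charges and bond orders are Wiberg bond orders in the IAO basis.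

Where do C2, C5, N8 and N4 stand near the start of the stretch? 1% into the stretch of the path in which the bonds change, the electronic energy at B3LYP-D3(BJ)/def2-SVP in the gas phase stands at 13.6 kcal/mol above the complex of the two partners; C2-C5 is 2.62 Å long (bond order 0.07), N8-N4 is 2.63 Å long (0.04).

Where does the transition state lie? The transition state lies at 39% of the stretch of the path in which the bonds change.

How high is it? The calculation gives a barrier in electronic energy above the complex of the two partners at B3LYP-D3(BJ)/def2-SVP in the gas phase that comes to 22.8 kcal/mol. Right beside it stands a barrier in electronic energy above the complex of the two partners at ωB97M-V/def2-TZVP//B3LYP-D3(BJ)/def2-SVP in the gas phase that comes to 25.0 kcal/mol.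

How far have the bond changes come at that saddle point? Judged by how far the bond changes have come at the transition state, 33% on average (under 40% early, over 60% late), the transition state is early; the per cent of the stretch says where it lies on the way, which is another measure. The path runs in one stage.

I look again at C2-C5 and N8-N4. 73% into the stretch of the path in which the bonds change, the electronic energy at B3LYP-D3(BJ)/def2-SVP in the gas phase stands at 7.7 kcal/mol above the complex of the two partners; C2-C5 is 1.57 Å long (bond order 0.91), N8-N4 is 1.97 Å long (0.66). At 73% of that stretch the path is not yet at its end: the energy there lies 17.1 kcal/mol above the minimum at the product end of the path. The step has a -9.4 kcal/mol reaction energy in electronic energy between the minima at the two ends of the path at B3LYP-D3(BJ)/def2-SVP in the gas phase.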